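Question: for the step `C/[N+:9]([CH2-:3])=[CH:4]/C#N.NC(=O)[CH:2]=[CH2:7]>>C[N:9]1[CH2:3][CH2:7][C@@H:2](C(N)=O)[C@H:4]1C#N`, which bonds change between the labelled atoms, and what barrier does the calculation give?

Two bonds have to be made, C4-C2 and C3-C7, and no bond breaks outright. C2-C7, drawn as a double bond in the alkene, drops to a single bond, as does the N9-C4 double bond of the ylide. The step drawn here, read from left to right, is a 1,3-dipolar cycloaddition of an azomethine ylide to an alkene.

The ylide is `[CH2-:3]/[N+:9](C)=[CH:4]\C#N`. Its nitrogen N9 bears a methyl group and a formal positive charge. N9 is singly bonded to C3, a methylene end with a formal negative charge, and doubly bonded to C4, which bears one hydrogen and the cyano group. The alkene is `[CH2:7]=[CH:2]C(N)=O`. Its C2 bears one hydrogen and a primary amide group, and C7 is a terminal methylene with two hydrogens. The pairing of the ends is fixed by the drawing: the methylene end C3 of the ylide bonds to the methylene carbon C7, and the cyano-bearing carbon C4 bonds to the amide-bearing carbon C2. The transition state of the step has the exo shape, with the amide carbonyl group s-trans to the reacting double bond beside it.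

The product is `C[N:9]1[CH2:3][CH2:7][C@@H:2](C(N)=O)[C@H:4]1C#N`, a neutral molecule with a new five-membered ring of N9, C3, C7, C2 and C4. N9 keeps its methyl group and carries no formal charge. C4 and C2 are neighbouring ring atoms, C4 bearing the cyano group and C2 the amide group, each with one hydrogen, and both are stereocentres as drawn.

Both barriers are electronic energies in the gas phase, counted from the complex of the two partners, on geometries from B3LYP-D3(BJ)/def2-SVP. From the separated molecules this step's barrier at B3LYP-D3(BJ)/def2-SVP reads -3.6 kcal/mol: the minus sign means that the saddle point lies below them; they first bind to a complex 10.8 kcal/mol below them, and from that complex the barriers here are counted. Keep basis-set superposition in mind: with a double-zeta basis, partners that sit close use each other's basis functions, so the complex and the saddle point both come out a few kcal/mol too low relative to the separated molecules. At B3LYP-D3(BJ)/def2-SVP this step's barrier is 7.2 kcal/mol, at ωB97M-V/def2-TZVP 8.7 kcal/mol: a move by +1.5 kcal/mol. That move has a median of +1.5 kcal/mol in its class (308 steps computed alike) and runs from +0.4 kcal/mol to +2.5 kcal/mol in eight of ten: this step lies inside that span. Add the class's median to a barrier at B3LYP-D3(BJ)/def2-SVP: in eight of ten or more of these steps the sum lay within 1.1 kcal/mol of the barrier at ωB97M-V/def2-TZVP; on a next step of the class allow for as much. For this step the sum is 8.7 kcal/mol and the barrier at ωB97M-V/def2-TZVP 8.7 kcal/mol: 0.0 kcal/mol apart, within the allowance; taken as it is, the barrier at B3LYP-D3(BJ)/def2-SVP misses that at ωB97M-V/def2-TZVP by 1.5 kcal/mol; this step is itself among the 308 steps counted.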